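`[CH:1]#[CH:5].CC(=O)OCO[BH:8]OCOC(C)=O>>CC(=O)OCO[B:8](OCOC(C)=O)[CH:1]=[CH2:5]`

`[CH:1]#[CH:5].C1CC1O[BH:8]OC1CC1>>C1CC1O[B:8](OC1CC1)[CH:1]=[CH2:5]`

Read from left to right, both reactions drawn here are of one class: each is a hydroboration of an alkyne by a free monomeric borane, boron and hydrogen adding to one side over four centres.

The single change between the two structures lies on the two oxygen atoms bound to boron: in the acetoxymethyl member each oxygen carries an acetoxymethyl group, and in the cyclopropyl member each carries a cyclopropyl ring. The acetoxymethyl group is a methylene carbon joined to the boron-bound oxygen and to the oxygen of an acetate ester. The cyclopropyl group is a three-membered carbon ring, joined through one ring carbon to that same oxygen. Neither group stands on a reacting atom: each oxygen is next to B8, and the varied group begins one atom beyond that oxygen. Each borane holds two copies of its group. In both boranes, B8 carries two oxygen atoms and one hydrogen, H8. The partner in both members is ethyne, in which C1 and C5 share a triple bond and each carries one hydrogen. In both reactions, C1-B8 forms, C5-H8 forms and B8-H8 breaks, and C1-C5, triple in ethyne, is drawn double in the product. Each product is an ethenylboronate ester: C1 bears boron and one hydrogen, C5 is a methylene end, and B8 retains both oxygen substituents. The two products differ only in the acetoxymethyl or cyclopropyl groups on those oxygen atoms.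

One set of geometries, from B3LYP-D3(BJ)/def2-SVP, serves both kinds of energy, and the harmonic frequencies come from there too; both members' barriers are counted from the separated molecules; at 1.0 kcal/mol or less a gap counts as too close to call; the level B3LYP-D3(BJ)/def2-SVP and the gas phase apply to every barrier here; 298.15 K and 1 atm, ideal gas, are the conditions of the free energies; two freely moving molecules have become one body at the saddle point, which trades translation and rotation for vibration, and the free energy counts this trade where the electronic energy does not.

In electronic energy, the acetoxymethyl member has a barrier of 22.1 kcal/mol and the cyclopropyl member one of 29.6 kcal/mol: the acetoxymethyl member has the lower barrier, by 7.5 kcal/mol.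

In free energy the barrier is 34.0 kcal/mol for the acetoxymethyl member and 40.9 kcal/mol for the cyclopropyl member; the gap is 6.9 kcal/mol, and the lower barrier is the acetoxymethyl member's.

The barriers move by +11.9 kcal/mol for the acetoxymethyl member and by +11.3 kcal/mol for the cyclopropyl member between electronic energy and free energy; taken as the cyclopropyl member's barrier less the acetoxymethyl member's, the gap is +7.5 kcal/mol in electronic energy and +6.9 kcal/mol in free energy, a move of 0.6 kcal/mol.

Among 37 counted pairs that 43 reactions of the class form, barriers move by 12.0 kcal/mol in the median, gaps by 0.6 kcal/mol, each taken without its sign; in eight of ten pairs the gap moves by 1.3 kcal/mol at most; the order that is called in electronic energy, in 30 pairs, stands in free energy in 30, is turned round in none and is too close to call in none; this pair is one of those counted.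

Turning to a further pair of the class, the gap in free energy is estimated as the gap in electronic energy, plus or minus 1.3 kcal/mol in eight cases of ten; a barrier by itself moves by 12.0 kcal/mol in the median, at least twice as far as a gap (0.6 kcal/mol); these numbers are on the change of the kind of energy alone, not on how true the harmonic treatment is.

This pair's own move of the gap, 0.6 kcal/mol, lies within the 1.3 kcal/mol that covers eight cases of ten; the order of the two holds, with the acetoxymethyl member the lower in electronic energy as in free energy.

How often such an estimate holds was counted on some computed cases of the class; for further cases it may hold less often.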